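`C[CH2:7][OH:1].CCOC[CH:2]=[O:8]`

Read off the drawing, the reacting atoms are C7 and O1 of one molecule and C2 and O8 of the other: `C[CH2:7][OH:1].CCOC[CH:2]=[O:8]>>C[CH:7]=[O:1].CCOC[CH2:2][OH:8]`.

The step drawn here, read from left to right, is an uncatalysed transfer of two hydrogens from an alcohol to a carbonyl group.

What sits at these atoms? In the alcohol, ethanol, `C[CH2:7][OH:1]`, C7 carries a methyl group, O1, H7 and a further hydrogen, and O1 carries H1. In the aldehyde `CCOC[CH:2]=[O:8]`, C2 carries a hydrogen, the doubly bonded O8 and a methylene group that bears an ethoxy group.

Which bonds change? H7 leaves C7 and passes to C2: H7-C7 breaks and H7-C2 forms. H1 leaves O1 and passes to O8: O1-H1 breaks and H1-O8 forms. C7-O1 rises to a double bond, and C2-O8 drops to a single bond.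

What comes out? The products are acetaldehyde, `CC=O`, and the alcohol `CCOCCO`.

Every barrier is taken from the separated molecules; every structure stays as optimised in the gas phase; a solvent model changes the energy alone; the level is B3LYP-D3(BJ)/def2-SVP throughout, and the kind of energy is electronic.

The barrier of this step is 19.2 kcal/mol in a conductor-like polarizable continuum model of acetonitrile, 18.4 kcal/mol in the SMD (solvation model based on density) continuum model of acetonitrile; the shift with the change of model is -0.8 kcal/mol.

With 249 steps of this class counted, the median shift of the barrier is -0.8 kcal/mol; eight of ten lie between -1.0 kcal/mol and -0.5 kcal/mol; this step is one of the counted; it lies within that span.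

For a further step that belongs to this class, to get the barrier in the SMD model of acetonitrile, take 0.8 kcal/mol off the one in the conductor-like model of acetonitrile, the margin being 0.3 kcal/mol, the span's greatest distance from the median; such a margin leaves each model's own error aside.

For the step at hand, 19.2 kcal/mol less 0.8 kcal/mol gives 18.4 kcal/mol, the very value computed in the SMD model of acetonitrile, to the tenth; with nothing taken off the gap would be 0.8 kcal/mol. For steps of this kind the more reliable ωB97M-V/def2-TZVP puts the gas-phase barrier about 9 kcal/mol higher than B3LYP-D3(BJ)/def2-SVP does.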